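In `C[CH2:6][NH:2]CC#N>>C[CH-:6][NH2+:2]CC#N`, a methyl group sits on C6 and a methylene carrying a cyano group sits on N2. The steps of one class all share one pattern of changing bonds between the same elements; in this step a hydrogen-nitrogen bond forms and a carbon-hydrogen bond breaks; the members are steps that start from one molecule, taken from two public data sets and computed anew. Membership goes by the changing bonds and by which of them share an atom, not by what else the molecule bears; the largest member has 9 non-hydrogen atoms.

What is the starting molecule? `C[CH2:6][NH:2]CC#N` is a neutral secondary amine. N2 bears one hydrogen, an ethyl group whose methylene carbon is C6, and the methylene that leads to the cyano group. C6 bears the methyl group and two hydrogens, one of which is H6, and it is a direct neighbour of N2.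

Who takes part? The drawing holds one molecule on each side, and the hydrogen H6 passes within that one molecule.

Which bonds change? There are two, and both are at H6. C6-H6 breaks and N2-H6 forms, which carries H6 from a carbon to the nitrogen next to it.

What is new in the product? In `C[CH-:6][NH2+:2]CC#N` the new bond N2-H6 gives N2 two hydrogens, four bonds in all and a formal positive charge. C6 now bears one hydrogen, three bonds in all and a formal negative charge. The two opposite charges stand on neighbouring atoms, and the net charge of the molecule is zero.

The geometries come from B3LYP-D3(BJ)/def2-SVP; the barriers, electronic energies in the gas phase, count from the minimum at the reactant end of the path. At M06-2X/def2-TZVP this step's barrier is 86.6 kcal/mol, at ωB97M-V/def2-TZVP 85.7 kcal/mol: a move by -0.9 kcal/mol. Over 223 steps of the class, computed alike, that change has a median of -1.2 kcal/mol; its middle eight tenths run from -2.5 kcal/mol to 0.0 kcal/mol: this step lies inside that span. A median move of -1.2 kcal/mol is less than the scatter around it: the allowance counts for more than the median; take the barrier at M06-2X/def2-TZVP of a next step computed alike and add the median of its class; the barrier at ωB97M-V/def2-TZVP should lie within 1.3 kcal/mol of that: the sum lay that near in eight of ten or more of the steps counted. If nothing is added, this step's barrier at M06-2X/def2-TZVP is 0.9 kcal/mol off the one at ωB97M-V/def2-TZVP; the sum with the median, 85.4 kcal/mol, is 0.3 kcal/mol off, within the allowance. This step is one of the 223 steps counted.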